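`CCCN(CC1CC1)c1cc(C)[nH:2][c:7]2[c:6](-[c:1]3[cH:4]cc(Cl)c[c:9]3[Cl:5])[n:3]nc1-2`

Neighbours first. The moving part is the chlorinated benzene ring on C6, and C6 belongs to a five-membered ring fused to a six-membered ring. That five-membered ring holds N3, which is bonded to a second ring nitrogen, and that second nitrogen is bonded to a fusion carbon. The other fusion carbon is C7. A nitrogen of the six-membered ring is bonded to C7 and carries H2, and a methyl group sits on the carbon beside that nitrogen. Further round the same ring is an amine nitrogen with a propyl arm and a cyclopropylmethyl arm. The benzene ring also has a chlorine on the carbon opposite C1.

Here is the drawing: `CCCN(CC1CC1)c1cc(C)[nH:2][c:7]2[c:6](-[c:1]3[cH:4]cc(Cl)c[c:9]3[Cl:5])[n:3]nc1-2`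

The bond to watch is C1-C6. No bond forms or breaks: this is the passage of two joined aromatic rings through one plane. Next to the axis, C4 bears a hydrogen, C9 bears a chlorine, N3 is bare and C7 belongs to a fused ring. In the flat form C9 lines up with N3, and C4 with C7. A second flat form, C9 beside C7, was left out.

The forecaster began from the drawing alone and took the chlorine to have the easier side, lying beside N3, where a lone pair costs some electrostatic repulsion and moderate crowding but brings no severe clash. On the other side H4 points toward H2, and the forecaster reasoned that the outward splay of the exocyclic bonds on a five-membered ring keeps that contact fairly mild, though still a real repulsion with H2 in the plane. Flattening also gains conjugation between the rings, with the electron-rich fused system donating well into the aryl ring. That gain offsets part of the strain, and on this reasoning the forecaster called the barrier small. For the minimum it pictured a twisted shape that relieves the chlorine contact and the hydrogen contact while keeping some conjugation. A single ortho chlorine on a five-membered ring usually gives a moderate twist, it thought, and a weak attraction between the polarised H2 and the chlorine or the ring may have some say as well.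

Now the calculation. The medium is the gas phase, the energy electronic, the zero the starting minimum; a free energy is named as such. The neural network potential OrbMol v2 was trained to reproduce ωB97M-V/def2-TZVPD; only one starting conformer was followed.

How high is the barrier? The path gives a barrier of 5.7 kcal/mol in electronic energy and a barrier of 6.2 kcal/mol in free energy (298 K, Grimme's low modes).

How do the end points compare? The two minima lie 0.1 kcal/mol apart in electronic energy, too little to call one the lower. The free energy of the step comes to 0.0 kcal/mol.

How far does the ring turn on the way? In the form it leaves the twist about C1-C6 is about 55°, at the transition state 0°, in the form it reaches about 55°. The torsion angle C9-C1-C6-C7 measures 180° at the transition state.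

What happens at the contacts the forecaster worried about? Cl5···N3 at 2.90 Å is the closest contact on its side at the transition state. At the transition state H4···H2 is down to 1.74 Å.

What does the framework around the bond do? In the form it leaves the angle C4-C1-C6 is 119°, at the transition state 120°, in the form it reaches 119°. C1-C6 keeps the value 1.47 Å from start to end.

And how did the forecast do? On the barrier the forecaster said 3.5 kcal/mol, which is 2.2 kcal/mol too low. The guess for the twist at the start, 45°, lay about 10° too narrow.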